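How can one saddle point have several barriers, and which of them is the barrier of this step?

Start with the bonds, which the reaction as drawn lays out: `O=C(c1cccc([C:9]#[N+:6][S-:2])c1)C(F)(F)F.CO[CH:8]=[CH2:1]>>CO[C@H:8]1[C:9](c2cccc(C(=O)C(F)(F)F)c2)=[N:6][S:2][CH2:1]1`. C9-C8 forms and S2-C1 forms, while C8-C1 drops to a single bond and C9-N6 drops to a double bond. The methoxy group stays on C8, and the aryl ring with its trifluoroacetyl group stays on C9.

As drawn, from left to right, this step is a 1,3-dipolar cycloaddition of a nitrile sulfide to an alkene.

Now your question can be put properly. How high does the saddle point stand above the two separated molecules? Does that height change with the kind of energy we quote? Does it change with the level of theory on the same geometries, or with a surrounding medium? Let us take these one at a time.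

Every number needs a stated reference. Unless something else is named, an energy here is an electronic energy at ωB97M-V/def2-TZVP on geometries from B3LYP-D3(BJ)/def2-SVP in the gas phase, and a barrier is counted from the separated molecules. On that footing, the step has an 11.5 kcal/mol barrier in electronic energy above the separated molecules at ωB97M-V/def2-TZVP//B3LYP-D3(BJ)/def2-SVP in the gas phase.

Now walk through the kinds of energy. With zero-point energy included, the step has a 12.2 kcal/mol barrier in electronic energy with zero-point energy above the separated molecules at ωB97M-V/def2-TZVP//B3LYP-D3(BJ)/def2-SVP in the gas phase. Enthalpy comes next, with an 11.8 kcal/mol barrier in enthalpy above the separated molecules at ωB97M-V/def2-TZVP//B3LYP-D3(BJ)/def2-SVP in the gas phase.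

The next quantity of activation is the difference between the transition state and the reactants in their standard state, and it is the quantity that enters the rate constant of a step.

In the harmonic treatment, the calculation places the step at a 25.1 kcal/mol barrier in free energy (harmonic, 1 atm) above the separated molecules at ωB97M-V/def2-TZVP//B3LYP-D3(BJ)/def2-SVP in the gas phase. Treating the low modes after Grimme, it shows a 25.8 kcal/mol barrier in free energy (low modes after Grimme, 1 atm) above the separated molecules at ωB97M-V/def2-TZVP//B3LYP-D3(BJ)/def2-SVP in the gas phase. The standard state is the remaining choice in this series. With the harmonic treatment, the other standard state gives a 23.2 kcal/mol barrier in free energy (harmonic, 1 M) above the separated molecules at ωB97M-V/def2-TZVP//B3LYP-D3(BJ)/def2-SVP in the gas phase. With the low modes after Grimme, it gives a 23.9 kcal/mol barrier in free energy (low modes after Grimme, 1 M) above the separated molecules at ωB97M-V/def2-TZVP//B3LYP-D3(BJ)/def2-SVP in the gas phase.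

Next, hold the geometries fixed and change the electronic method. The barrier in electronic energy above the separated molecules in the gas phase, always with the saddle point and the minima on both sides as optimised at B3LYP-D3(BJ)/def2-SVP, comes to 6.3 kcal/mol at B3LYP-D3(BJ)/def2-SVP, 6.4 kcal/mol at B3LYP-D3(BJ)/6-31G(d), 10.7 kcal/mol at M06-2X/6-31G(d), 13.5 kcal/mol at M06-2X/def2-TZVP and 11.5 kcal/mol at ωB97M-V/def2-TZVP. Take each shift in turn. In electronic energy in the gas phase, the change from B3LYP-D3(BJ)/def2-SVP to B3LYP-D3(BJ)/6-31G(d)//B3LYP-D3(BJ)/def2-SVP moves the barrier, counted from the separated molecules, by 0.1 kcal/mol, which counts as about the same. In electronic energy in the gas phase, the change from B3LYP-D3(BJ)/def2-SVP to M06-2X/6-31G(d)//B3LYP-D3(BJ)/def2-SVP raises the barrier, counted from the separated molecules, by 4.3 kcal/mol. In electronic energy in the gas phase, the change from B3LYP-D3(BJ)/def2-SVP to M06-2X/def2-TZVP//B3LYP-D3(BJ)/def2-SVP raises the barrier, counted from the separated molecules, by 7.2 kcal/mol.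

Last comes the medium around the molecules. Going from the gas phase to a conductor-like polarizable continuum model of acetonitrile at B3LYP-D3(BJ)/def2-SVP, in electronic energy, raises the barrier, counted from the separated molecules, by 3.3 kcal/mol, and going from the gas phase to the SMD (solvation model based on density) continuum model of acetonitrile at B3LYP-D3(BJ)/def2-SVP, in electronic energy, raises the barrier, counted from the separated molecules, by 3.7 kcal/mol. Going from the gas phase to a conductor-like polarizable continuum model of toluene at B3LYP-D3(BJ)/def2-SVP, in electronic energy, raises the barrier, counted from the separated molecules, by 1.7 kcal/mol, and going from the gas phase to the SMD (solvation model based on density) continuum model of toluene at B3LYP-D3(BJ)/def2-SVP, in electronic energy, raises the barrier, counted from the separated molecules, by 2.4 kcal/mol.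

Now look at where the step leads. The step has a reaction energy in electronic energy between the minima at the two ends of the path at B3LYP-D3(BJ)/def2-SVP in the gas phase that comes to -32.1 kcal/mol. It also has a reaction energy in electronic energy between the minima at the two ends of the path at ωB97M-V/def2-TZVP//B3LYP-D3(BJ)/def2-SVP in the gas phase that comes to -42.7 kcal/mol.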